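Notes to self on `c1ccc(/[C:6](=[CH:3]/[CH:5]=[CH2:8])[CH:7]=[CH2:2])nc1>>c1ccc([C:6]2=[CH:7][CH2:2][CH2:8][CH:5]=[CH:3]2)nc1`. Start with what sits where. The reactant `[CH2:8]=[CH:5]/[CH:3]=[C:6](\[CH:7]=[CH2:2])c1ccccn1` is an open chain running C2, C7, C6, C3, C5, C8, drawn with three double bonds. C2 and C8 are the methylene ends. C6 is the only chain carbon without hydrogen; it carries the pyridyl ring, attached through the ring carbon next to nitrogen. In the product `C1=CC(c2ccccn2)=CCC1` the chain has become a six-membered ring.

The bookkeeping from the drawings: C8-C2 forms as the new single bond. C8-C5 drops to a single bond, C3-C6 drops to a single bond, C7-C2 drops to a single bond. C5-C3 rises to a double bond and C6-C7 rises to a double bond. The pyridyl group stays on C6 throughout.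

What would one guess without numbers? The forecaster reasoned that the lowest minimum of the chain should have both vinyl arms turned outward, so that some energy would have to be spent on coiling them before the ends could meet. The forecaster judged the pyridyl ring to be cross-conjugated with the triene, so it expected that group to change the barrier only slightly. For the reaction energy, the forecaster argued that trading one pi bond for a sigma bond should drive the closure, and it thought that ring formation and the loss of the cross-conjugated array would take part of that back.

Convention for everything below: barriers are counted from the reactant at its lowest located minimum; unless something else is named they are given in electronic energy, in the gas phase, at ωB97M-V/def2-TZVP//B3LYP-D3(BJ)/def2-SVP. For the closure of C8-C2 the calculation finds a 28.3 kcal/mol barrier in electronic energy above the reactant at its lowest located minimum at ωB97M-V/def2-TZVP//B3LYP-D3(BJ)/def2-SVP in the gas phase. On the height of the saddle point, the blind forecast of 30.0 kcal/mol for the barrier in electronic energy above the reactant at its lowest located minimum at ωB97M-V/def2-TZVP//B3LYP-D3(BJ)/def2-SVP in the gas phase lies 1.7 kcal/mol over the calculated value and counts as a hit. The blind forecast of -17.0 kcal/mol for the reaction energy in electronic energy between the separate, relaxed molecules of the two sides at ωB97M-V/def2-TZVP//B3LYP-D3(BJ)/def2-SVP in the gas phase lies 5.1 kcal/mol over the calculated value.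

Now the same saddle point in other kinds of energy. Putting in the vibrational ground level gives a 28.0 kcal/mol barrier in electronic energy with zero-point energy above the reactant at its lowest located minimum at ωB97M-V/def2-TZVP//B3LYP-D3(BJ)/def2-SVP in the gas phase. Next in line is a 27.3 kcal/mol barrier in enthalpy above the reactant at its lowest located minimum at ωB97M-V/def2-TZVP//B3LYP-D3(BJ)/def2-SVP in the gas phase. For the step to free energy, going from electronic energy to free energy (harmonic, 1 atm) at B3LYP-D3(BJ)/def2-SVP in the gas phase moves the barrier, counted from the reactant at its lowest located minimum, by 0.5 kcal/mol, which counts as about the same. With the soft vibrations handled separately I get a 28.8 kcal/mol barrier in free energy (low modes after Grimme, 1 atm) above the reactant at its lowest located minimum at ωB97M-V/def2-TZVP//B3LYP-D3(BJ)/def2-SVP in the gas phase. The standard state of a free energy for dissolved species is a fixed reference concentration of one mole per litre for every species, in place of a reference pressure. Quoted that way, the step has a 28.7 kcal/mol barrier in free energy (harmonic, 1 M) above the reactant at its lowest located minimum at ωB97M-V/def2-TZVP//B3LYP-D3(BJ)/def2-SVP in the gas phase.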